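`[CoH:5]<-1(<-[CH:3](Cn2/c(c(=O)[nH]/c(c2=O)=C\CC)=C\c2ccc(OC)cc2)=[CH2:1]1)(<-[P:6](C)(C)C)(<-[C-:4]#[O+])<-[C-]#[O+]`

Begin at the cobalt: Co5 carries a hydrogen, H5, and holds the alkene carbons C1 and C3 side-on. Here is the step: `[CoH:5]<-1(<-[CH:3](Cn2/c(c(=O)[nH]/c(c2=O)=C\CC)=C\c2ccc(OC)cc2)=[CH2:1]1)(<-[P:6](C)(C)C)(<-[C-:4]#[O+])<-[C-]#[O+]>>[Co:5](<-[C-:4]#[O+])(<-[P:6](C)(C)C)([CH2:1][CH2:3]Cn1c(=O)/c(=C/CC)[nH]c(/c1=C/c1ccc(OC)cc1)=O)<-[C-]#[O+]`. C3 also bears a methylene group that leads to a nitrogen of a six-membered piperazinedione ring, which carries a methoxybenzylidene group and a propylidene group. What else sits on the metal? In the starting complex Co5 bears trimethylphosphine and two carbon monoxide ligands. In kind, the step is an insertion of an alkene into a cobalt-hydrogen bond that gives the linear alkyl. C3-H5 forms, and Co5-H5 and Co5-C3 pass into an agostic contact. Behind both energies and geometries stands a neural network potential named OrbMol v2; OrbMol v2 aims to copy ωB97M-V/def2-TZVPD, and a small network taught at that level on similar steps corrected energies and geometries alike. The drawing leaves it out, but at the end H5 and C3 are still held by Co5, an agostic contact.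

The forecaster had the structures, the type of step, the method and a remark on the start, and no number. The forecaster read the start as an electron-saturated cobalt hydride, with H5 opposite the strongly donating phosphine and the alkene out of line with Co5-H5. It reasoned that the alkene had to turn and the ligands had to distort before C3 could reach H5, a cost it judged to be softened by how cheaply such centres rearrange. It expected the phosphine to make the hydride richer in electrons and readier to move to C3, while the carbonyls kept back-donation into the alkene moderate. The forecaster judged the heterocyclic substituent on C3 too remote to add much strain, with the metal ending on the unhindered C1, and it settled on a modest barrier. It reasoned that the electron-deficient alkyl gave up the side-on hold and the hydride but gained a cobalt-carbon bond and a carbon-hydrogen bond, and it expected a weak agostic contact to recover some stability, leaving the step slightly uphill. For the saddle point it expected a late-metal hydride migration, with H5 bridging, still near cobalt and still far from C3.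

What did the calculation find? Gas-phase electronic energy is meant, measured from the first minimum. The step takes a climb of 10.4 kcal/mol to the saddle point. The path was followed from a single starting conformer. The guess for the barrier, 13.0 kcal/mol, lay 2.6 kcal/mol too high. And the end of the step? Counted from the start, the final form is 7.4 kcal/mol higher. The forecast of 3.0 kcal/mol for the end minus the start ended up 4.4 kcal/mol too low. That leaves a barrier of 3.0 kcal/mol for the way back. One barrier of the step, forward or back, lies near the method's error.

How far has the hydrogen moved? C3-H5 moves from 1.59 Å in the transition state to 1.23 Å in the second minimum. On C3-H5 at the saddle the forecaster said 1.70 Å, which is 0.11 Å too long. Co5-H5 is 1.46 Å in the first minimum, 1.49 Å in the transition state and 1.62 Å in the second minimum. The guess for Co5-H5 in the transition state, 1.52 Å, lay 0.03 Å too long. And the alkene carbons? In the first minimum Co5-C3 is 2.06 Å, at the saddle point 2.11 Å, in the second minimum 2.13 Å. C3-C1 goes from 1.40 Å through 1.41 Å at the transition state to 1.48 Å. Co5-C1 goes from 2.07 Å at the transition state to 1.97 Å in the second minimum.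

Where do the ligands stand? On Co5, P6 starts opposite H5, and at the end it still stands opposite H5. At the start the alkene lies across the line from Co5 to H5, so its turn is part of the climb. The angle C1-Co5-H5 is 88° in the transition state. Co5-P6 reads 2.15 Å at the transition state, against 2.24 Å in the first minimum and 2.12 Å in the second minimum. Co5-C4 comes to 1.78 Å in the transition structure, against 1.77 Å in the first minimum and 1.81 Å in the second minimum.

What should you keep in view? One arrangement of the ligands was computed. The complex was treated as a singlet throughout. Electronic energies contain no zero-point energy, and a hydrogen moves in this step. No other reactive group of the molecule was tested. The drawing fixed which carbon ends on cobalt, and the calculation did not choose it.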